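The bonds that have to break in `CCC[C:5]1=[CH:6][CH2:7][O:2][S@@:8](=O)[CH2:3]1>>CCC[C:5]([CH:6]=[CH2:7])=[CH2:3].O=[S:8]=[O:2]` are C3-S8 and C7-O2, and no new pair of atoms is joined. The step drawn here, read from left to right, is a retro-hetero-Diels-Alder loss of sulfur dioxide from a sultine to a diene. The reactant `CCC[C:5]1=[CH:6][CH2:7][O:2][S@@:8](=O)[CH2:3]1` has a ring of six atoms, running C5, C6, C7, O2, S8, C3 and back to C5. The one carbon-carbon double bond of the ring lies between C5 and C6. C5 bears the propyl group and is joined to the methylene carbon C3, while C6 bears one hydrogen and is joined to the methylene carbon C7. C7 carries the ring oxygen O2, which is joined to the sulfur S8. S8 carries a second oxygen by a double bond outside the ring and is a stereocentre as drawn. The products are the diene `[CH2:7]=[CH:6][C:5](=[CH2:3])CCC` and sulfur dioxide, `O=[S:8]=[O:2]`. In the diene, C3-C5 rises to a double bond, C6-C7 rises to a double bond and C5-C6 drops to a single bond, with C3 and C7 as its two methylene ends. In sulfur dioxide, O2-S8 rises to a double bond, and S8 bears two doubly bonded oxygens and no carbon. The two barriers are taken from the reactant at its lowest located minimum; one level serves throughout, B3LYP-D3(BJ)/def2-SVP in the gas phase, for geometries and harmonic frequencies too; in this class one molecule passes through the saddle point. At absolute zero the vibrations still hold energy, the zero-point energy; its change up to the saddle point corrects the electronic barrier. This step's barrier goes from 19.9 kcal/mol in electronic energy to 18.2 kcal/mol with zero-point energy: by -1.7 kcal/mol. 324 steps counted for the class: a median correction of -1.7 kcal/mol, four in five between -1.9 kcal/mol and -1.5 kcal/mol; this step's correction lies inside that range. With only the electronic barrier of a further step in hand: take off 1.7 kcal/mol, keep 0.2 kcal/mol as margin; at least four of five counted steps lay inside. 19.9 kcal/mol less 1.7 kcal/mol leaves 18.2 kcal/mol; computed: 18.2 kcal/mol; the gap, 0.0 kcal/mol, lies inside the margin.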